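On first sight of `O=[S:7]1(=O)[CH2:3][C:6](c2ccccn2)=[C:1](C(F)(F)F)[CH2:2]1>>O=[S:7]=O.FC(F)(F)[C:1]([C:6](c1ccccn1)=[CH2:3])=[CH2:2]` the forecaster pictured a ring letting go of its sulfur. The step drawn here, read from left to right, is a cheletropic loss of sulfur dioxide from a 3-sulfolene to a diene.

Start with what the drawing itself tells you. The reactant has a five-membered ring, and the sulfur in that ring carries two oxygens. S7 is bonded to two methylene carbons, C2 and C3. C2 is attached to C1, and C3 is attached to C6. C1 bears the trifluoromethyl group. C6 bears a pyridyl group, joined through the pyridine carbon next to the nitrogen. C1 and C6 share the double bond of the ring. On the way to the products C3-S7 and C2-S7 break, and sulfur dioxide carries off S7 and its two oxygens. C3-C6 rises to a double bond, C1-C2 rises to a double bond and C6-C1 drops to a single bond. The open chain therefore ends in two methylene groups, C2 and C3.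

The forecaster reasoned that the pyridyl group on C6 would conjugate with the emerging C3-C6 double bond and lower the barrier somewhat. The forecaster thought the withdrawing trifluoromethyl group on C1 would slightly disfavour the new C1-C2 double bond. It reasoned that such substituent effects would stay small in this step. The forecaster expected a barrier slightly below that of an unsubstituted ring. The two breaking bonds were expected to be close to each other in length without being equal. It reasoned that C3-S7, on the pyridyl side, would be slightly the longer one because conjugation should favour partial double-bond character at that end. The forecaster pictured both carbon-sulfur bonds as partly stretched at the saddle point. The forecaster judged the transition state to be central.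

Now to the calculation, where the path runs in one stage. For the height of the climb, the level is ωB97X-D/def2-SVP//B3LYP-D3(BJ)/def2-SVP in the gas phase and the energies are given in electronic energy, unless something else is named; a barrier is counted from the minimum at the reactant end of the path. Keeping the structures of the saddle point and of the minima on both sides as B3LYP-D3(BJ)/def2-SVP gave them, the barrier in electronic energy above the minimum at the reactant end of the path in the gas phase is 19.8 kcal/mol at B3LYP-D3(BJ)/def2-SVP, 22.9 kcal/mol at B3LYP-D3(BJ)/6-31G(d), 33.3 kcal/mol at PBE0-D3(BJ)/def2-TZVP, 34.6 kcal/mol at ωB97X-D/def2-TZVP and 28.8 kcal/mol at ωB97X-D/def2-SVP. The blind forecast of 33.0 kcal/mol for the barrier in electronic energy above the minimum at the reactant end of the path at ωB97X-D/def2-SVP//B3LYP-D3(BJ)/def2-SVP in the gas phase lies 4.2 kcal/mol over the calculated value. For the step as a whole, the calculation arrives at a reaction energy in electronic energy between the minima at the two ends of the path at ωB97X-D/def2-SVP//B3LYP-D3(BJ)/def2-SVP in the gas phase that comes to 6.4 kcal/mol.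

Next come the two bonds to sulfur, starting on the side of the pyridyl group. The optimised structures have C3-S7 measuring 1.83 Å at the reactant end of the path and C3-S7 measuring 2.17 Å at the transition state. The forecast of 2.40 Å for C3-S7 is 0.23 Å longer than the calculated value. On the side of the trifluoromethyl group, the computed path runs from C2-S7 measuring 1.83 Å at the reactant end of the path to C2-S7 measuring 2.44 Å at the transition state. The forecast of 2.32 Å for C2-S7 is 0.12 Å shorter than the calculated value and counts as a hit. Setting the two side by side at the saddle point, C2-S7 at the transition state, 2.44 Å, is longer than C3-S7, 2.17 Å. The forecaster's guess that C3-S7 would be the longer bond does not hold.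

How far have the bonds come at the saddle point? By bond order is meant the Wiberg bond order in the IAO basis, by charge the IAO charge, at B3LYP-D3(BJ)/def2-SVP. The two bonds to sulfur stand at a C3-S7 bond order of 0.42 at the transition state and a C2-S7 bond order of 0.29. Along the carbon chain the same structure has a C3-C6 bond order of 1.32, a C1-C2 bond order of 1.43 and a C6-C1 bond order of 1.40. The sulfur atom itself goes from S7 with a charge of 1.93 e at the reactant end of the path to S7 with a charge of 1.53 e at the transition state. C3-S7 stands at 45% of its change in bond order, and C2-S7 stands at 62% of its change in bond order. Over the pair, the two breaking bonds have made 54% of their change in bond order on average, with a synchronicity of 0.85 at the transition state. The blind forecast that the transition state would be central holds: the saddle point is central.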